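In `C/[C:6](=[N:1]\C1CC1)[N-:8][N+:2]#[C:4]c1cccc(Cl)c1>>C[c:6]1[n:1](C2CC2)[c:4](-c2cccc(Cl)c2)[n:2][n:8]1`, one bond has to be made, C4-N1, and no bond has to break. The step drawn here, read from left to right, is a ring closure of an N-imidoyl nitrile imine to a 4H-1,2,4-triazole.

Now read the open chain with me, atom by atom. C6 carries the methyl group and is drawn double to N1, and N1 carries the cyclopropyl group. C6 is also joined to N8, N8 to N2, and N2 is drawn triple to C4, which holds the chlorophenyl group. N2 has a formal plus charge, N8 a formal minus. The product has neither of these charges and holds a five-membered ring.

What else has to change in the drawing? C6-N1 drops to a single bond, and N8-C6 rises to a double bond. C4-N2 is drawn triple on the left and double on the right. That leaves you with some open questions. How close have N1 and C4 come at the saddle point? How far has each bond travelled by then? Does N1 hand electrons to C4 on the way?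

Start with the distance. The optimised saddle point has a single imaginary frequency of 174i cm-1 and C4-N1 measuring 2.44 Å at the transition state. In the finished ring you find C4-N1 measuring 1.39 Å at the product end of the path.

How far has each bond travelled? The charges are IAO charges and the bond orders are of Wiberg's kind, in the IAO basis, at B3LYP-D3(BJ)/def2-SVP. For the new bond you read C4-N1 with a bond order of 0.20 at the transition state, and C4-N1 has covered 14% of the way to its product bond order. Its neighbours in the ring show C6-N1 with a bond order of 1.69, N8-C6 with a bond order of 1.15 and C4-N2 with a bond order of 2.17. The transition state is early.

And the electrons? In the open chain you have a charge of -0.36 e on N1 at the reactant end of the path and a charge of 0.08 e on C4. At the saddle point you have a charge of -0.33 e on N1 at the transition state and a charge of 0.13 e on C4.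

How high is the climb to that point? Before any energy, fix the convention: energies are given in electronic energy at M06-2X/def2-TZVP//B3LYP-D3(BJ)/def2-SVP in the gas phase and a barrier is counted from the reactant at its lowest located minimum, unless something else is named. The calculation gives a 6.7 kcal/mol barrier in electronic energy above the reactant at its lowest located minimum at M06-2X/def2-TZVP//B3LYP-D3(BJ)/def2-SVP in the gas phase.

Does a continuum medium change the picture? Take acetonitrile as the test: going from the gas phase to the SMD (solvation model based on density) continuum model of acetonitrile at B3LYP-D3(BJ)/def2-SVP, in electronic energy, moves the barrier, counted from the reactant at its lowest located minimum, by 0.5 kcal/mol: the two values count as about the same.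

Where does the step end, once the ring has closed? It ends with a reaction energy of -58.9 kcal/mol in electronic energy between the reactant and the product, each at its lowest located minimum at M06-2X/def2-TZVP//B3LYP-D3(BJ)/def2-SVP in the gas phase.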